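Asked is which bonds change in the step `CC(=O)[CH:5]=[N+:7]=[N-:8].CS(=O)(=O)[C:9](C)=[CH2:6]>>CC(=O)[C@@H:5]1[N:7]=[N:8][C@@:9](C)(S(C)(=O)=O)[CH2:6]1`, and how that step stands among others of its class when its calculation is repeated by a second method. On the left, `CC(=O)[CH:5]=[N+:7]=[N-:8]` has an acetyl group on C5, and C5 also bears one hydrogen and the diazo nitrogens N7 and N8 in a row, with N7 formally positive and N8 formally negative. Its partner `[CH2:6]=[C:9](C)S(C)(=O)=O` has a methylene end, C6, double-bonded to C9, and C9 bears a methyl group and a methanesulfonyl group. On the right stands the single molecule `CC(=O)[C@H:5]1[CH2:6][C@:9](C)(S(C)(=O)=O)[N:8]=[N:7]1`. As drawn, from left to right, this step is a 1,3-dipolar cycloaddition of a diazo compound to an alkene. Two bonds form and none breaks: C5-C6 joins the diazo carbon to the methylene end, and N8-C9 joins the terminal nitrogen to the carbon with the methyl and methanesulfonyl groups. C5-N7 drops to a single bond, and C6-C9 drops to a single bond. The atoms C5, N7, N8, C9 and C6 make up a ring of five atoms in the product, with a double bond between the two nitrogens. The formal charges on N7 and N8 are gone. C5 and C9 are stereocentres of the product, each with its configuration fixed in the drawing. The energies are electronic, in the gas phase; only the level of the energy changes: the geometries are those of B3LYP-D3(BJ)/def2-SVP; reaction energies are differences between the separate, relaxed molecules of the two sides. From B3LYP-D3(BJ)/def2-SVP to ωB97M-V/def2-TZVP this step's reaction energy goes from -32.4 kcal/mol to -35.7 kcal/mol: a shift of -3.3 kcal/mol. For this class (719 counted steps), the same change of level shifts the reaction energy by -5.9 kcal/mol in the median, by -7.4 kcal/mol to -4.4 kcal/mol in eight of ten; this step, one of those counted, lies over that span. With a further step of this class in hand, its reaction energy at B3LYP-D3(BJ)/def2-SVP less 5.9 kcal/mol stands for the one at ωB97M-V/def2-TZVP, give or take 1.5 kcal/mol, that span's farthest reach from its median; the margin tells how well the one level can stand in for the other in this class, not how accurate either is. For this step the rule yields -32.4 kcal/mol less 5.9 kcal/mol, that is -38.3 kcal/mol, against -35.7 kcal/mol at ωB97M-V/def2-TZVP; 2.6 kcal/mol apart, outside the margin.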